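`[o:2]1c(c(C)cc1)[C:4](=[O:3])[NH:7][c:6]1[c:5](cc(cc1)N1C(=O)c2c(cccc2)C1=O)C`

A: A furan ring, a benzene ring and a phthalimide make up this molecule. The furan carries a methyl group, and on the ring carbon between O2 and the methyl-bearing carbon it holds the carbonyl carbon C4, which bears O3. C4 is bonded to N7, which carries H7 and joins the benzene ring through C6. C5, beside C6, holds another methyl group, and the phthalimide joins through its nitrogen at the ring position opposite C6. The drawing: `[o:2]1c(c(C)cc1)[C:4](=[O:3])[NH:7][c:6]1[c:5](cc(cc1)N1C(=O)c2c(cccc2)C1=O)C`

B: Which bond turns?

A: C4-N7, the link between the carbonyl and the nitrogen. What happens here is a rotation around the bond from carbon to nitrogen in an N-aryl amide.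

B: Where do the computed numbers come from?

A: The origin of both energies and geometries is a neural network potential, OrbMol v2.

B: First the forecast, made from the drawing and the motion alone. The forecaster read the start as the usual extended amide, with the aryl ring on the oxygen side and H7 pointing at the furan, where a weak contact with O2 earned something in the gas phase. Turning about C4-N7, the forecaster reasoned, broke the donation of the nitrogen lone pair into the carbonyl, and that was the main cost. The forecaster judged that cost lower than in a simple alkyl amide, as the aryl ring also drew on the lone pair, the para imide withdrew electrons, and the furan already fed the carbonyl. Against that, the forecaster added a little for the lost contact with O2 and for the ortho methyl group, which kept the ring turned away from nitrogen and left the amide resonance strong at the start. At the transition state the forecaster pictured nitrogen pyramidalising and C4-N7 stretching toward a single bond. For the end, the forecaster placed the aryl ring beside the furan and its methyl group, turned almost perpendicular, with the contact gone and only some edge-to-face recovery, and judged that form clearly higher than the start.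

A: Now the calculation. Gas-phase electronic energy is meant, measured from the first minimum, except where stated. The calculation finds a 15.0 kcal/mol barrier in electronic energy. The path started from one initial conformer.

B: And in free energy?

A: The turn carries a free energy barrier of 14.5 kcal/mol at 298 K (Grimme's treatment of low modes). The guess for the barrier in electronic energy, 17.0 kcal/mol, lay 2.0 kcal/mol too high.

B: Where does the step finish?

A: The step ends 3.5 kcal/mol above its start in electronic energy. In free energy at 298 K the end lies at 3.1 kcal/mol against the start. The end form faces a barrier of 11.5 kcal/mol in electronic energy for the way back. On the end minus the start in electronic energy the forecaster named 5.0 kcal/mol, which is 1.5 kcal/mol too high.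

B: What reference stands behind those energies?

A: The potential imitates ωB97M-V in def2-TZVPD.

B: How do the groups on N7 travel?

A: At the start C6 stands on the side of O3, and at the end H7 does. At the saddle point the torsion O3-C4-N7-H7 comes to 72°; it is about -170° at the start and about 5° at the end. At the start the torsion O3-C4-N7-C6 is about -5°, at the transition state -62°, at the end about -155°. At the saddle point both groups on N7 lean toward O3, one on each face of the carbonyl plane.

B: And the turning bond itself?

A: At the start C4-N7 is 1.37 Å, at the transition state 1.44 Å, at the end 1.37 Å. The forecast of 1.44 Å for the axis at the saddle point met the computed value. The sum of the three bond angles at N7 is 359° at the start, about 345° at the saddle and 358° at the end. C4-O3 goes from 1.22 Å through 1.21 Å in the transition structure to 1.22 Å.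

B: What became of the contact the forecast leaned on?

A: At the saddle point the contact H7···O2 reads 3.3 Å; it is 2.2 Å at the start and 3.8 Å at the end.

B: Does the benzene ring stay still?

A: A turn about C6-N7 comes with the motion. At the start the twist about C6-N7 (zero when flat) is about 65°, at the transition state about 25°, at the end about 45°. The ring ends less twisted than the almost perpendicular form the forecaster pictured.

B: Any other route left open?

A: Just one of the two ways over the top was calculated.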